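`C[C:9](C)([S@@+:3]([CH2-:2])[c:8]1ccccc1Cl)[CH3:1]`

Which bonds have to be made and which broken among H1-C2, H1-C1 and C9-S3 in `C[C:9](C)([S@@+:3]([CH2-:2])[c:8]1ccccc1Cl)[CH3:1]>>Clc1cccc[c:8]1[S:3][CH3:2].C[C:9](C)=[CH2:1]`? As drawn, from left to right, this step is an alpha',beta elimination of a free sulfonium ylide over five centres, the ylide carbon taking the beta hydrogen, giving an alkene and a sulfide. Now you can answer the question: H1-C2 forms, while H1-C1 and C9-S3 break. What do you see at the reacting atoms of the reactant? S3 has a formal positive charge and three carbon neighbours: C2, C8 and C9. C2 bears the formal negative charge and two hydrogens, and S3 is its only heavy neighbour. C8 belongs to a benzene ring, and the ring carbon next to C8 carries a chlorine. C9 is the central carbon of a tert-butyl group, bonded to two methyl groups and to C1, which is the third methyl carbon and holds H1. And what is new on the product side? One product is `[CH3:2][S:3][c:8]1ccccc1Cl`, a neutral sulfide in which C2 is now a methyl carbon bearing the former H1, and S3 keeps only C2 and C8 as neighbours. The other is `[CH2:1]=[C:9](C)C`, where C1-C9 rises to a double bond. Both barriers are electronic energies in the gas phase, counted from the reactant at its lowest located minimum, on geometries from B3LYP-D3(BJ)/def2-SVP. This step's barrier is 8.5 kcal/mol at B3LYP-D3(BJ)/def2-SVP and 12.1 kcal/mol at B3LYP-D3(BJ)/def2-TZVP: it moves by +3.6 kcal/mol. The moves of 62 steps computed alike in its class have the median +3.5 kcal/mol; eight of ten are found in the span from +3.1 kcal/mol to +4.0 kcal/mol: this step lies inside that span. The class's median added to the barrier at B3LYP-D3(BJ)/def2-SVP estimates the barrier at B3LYP-D3(BJ)/def2-TZVP for a next step computed alike, 0.5 kcal/mol being the allowance: eight of ten or more of the steps counted came within the allowance. Taken as it is, this step's barrier at B3LYP-D3(BJ)/def2-SVP misses the one at B3LYP-D3(BJ)/def2-TZVP by 3.6 kcal/mol; the sum with the median is 12.0 kcal/mol, 0.1 kcal/mol the distance left: within the allowance. This step is one of the 62 steps counted.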